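Which bonds have to be made and which broken in `C[C@H:9]([CH3:4])[S@:3](c1ccc(OC(F)(F)F)cc1)=[O:8]>>C[CH:9]=[CH2:4].FC(F)(F)Oc1ccc([S:3][OH:8])cc1`?

The step drawn here, read from left to right, is a sulfoxide syn elimination.

The new bond on the product side is H4-O8, and H4-C4 and C9-S3 are gone. The single molecule on the left is an aryl isopropyl sulfoxide. Its sulfur, S3, has three partners: the oxygen O8 through a drawn double bond, a benzene ring, and the carbon C9. S3 is drawn as a stereocentre. C9 bears one hydrogen, a methyl group and C4, a second methyl carbon, and H4 is one of the three hydrogens on C4. On the benzene ring, a trifluoromethoxy group stands para to S3. Along the drawn bonds, H4, C4, C9, S3 and O8 make up one unbranched chain, with H4 at one end and O8 at the other. H4 passes from C4 to O8, and C9 parts from S3. Two molecules stand on the right. One is propene: C4-C9 rises to a double bond, C4 is a terminal methylene carbon, and C9 bears one hydrogen and the methyl group. The other is a sulfenic acid, with the trifluoromethoxy group para to sulfur on its benzene ring. In this molecule S3 has two partners, the ring and O8, each through a single bond, and O8 bears the former H4. The sulfur-oxygen link is drawn double on the left and single on the right.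

All energies are electronic energies in the gas phase; reaction energies are differences between the separate, relaxed molecules of the two sides; one set of geometries, optimised at B3LYP-D3(BJ)/def2-SVP, serves both levels. This step's reaction energy is 5.6 kcal/mol at B3LYP/def2-SVP and 13.3 kcal/mol at B3LYP-D3(BJ)/def2-SVP: the reaction energy shifts by +7.7 kcal/mol. Within the class, over 87 counted steps, the median shift is +7.5 kcal/mol and eight of ten fall between +6.2 kcal/mol and +11.4 kcal/mol; among those counted, this step lies inside that span. As to a further step of the class, its reaction energy at B3LYP/def2-SVP plus 7.5 kcal/mol stands for the one at B3LYP-D3(BJ)/def2-SVP; 3.9 kcal/mol is the margin, as far as that span reaches from the median; such a margin covers the move from one level to the other and says nothing of the error left at the second. On this step: 5.6 kcal/mol plus 7.5 kcal/mol gives 13.1 kcal/mol, where B3LYP-D3(BJ)/def2-SVP gives 13.3 kcal/mol; the two values lie 0.2 kcal/mol apart, inside the margin.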